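In `O=c1o[cH:1][c:5](C(F)(F)F)[cH:7][cH:2]1.c1coc([C:6]#[CH:8])n1>>O=C1O[C@@H:1]2[C:5](C(F)(F)F)=[CH:7][C@H:2]1[CH:8]=[C:6]2c1ncco1`, the bonds that have to be made are C2-C8 and C1-C6, and four other bonds change their order. The step drawn here, read from left to right, is a Diels-Alder reaction of a 2-pyrone with an alkyne. The pyrone `O=c1o[cH:1][c:5](C(F)(F)F)[cH:7][cH:2]1` is a six-membered ring of five carbons and one oxygen. The ring oxygen is bonded to the carbonyl carbon on one side and to C1 on the other, and C2 is the ring carbon bonded to the carbonyl carbon. C1, C2 and C7 each carry one hydrogen, and C5 carries the trifluoromethyl group. Written with localised bonds, the ring has double bonds at C5-C1 and C2-C7, linked by the single bond C7-C5. The alkyne `c1coc([C:6]#[CH:8])n1` is terminal: C8 bears a hydrogen, and C6 bears an oxazole ring, attached through the ring carbon that lies between the ring oxygen and the ring nitrogen. The new bonds pair the alkyne's hydrogen-bearing end, C8, with C2, and its oxazole-bearing carbon, C6, with C1. C5-C1 and C2-C7 each drop to a single bond, C7-C5 rises to a double bond, and the triple bond C8-C6 becomes a double bond. The product `O=C1O[C@@H:1]2[C:5](C(F)(F)F)=[CH:7][C@H:2]1[CH:8]=[C:6]2c1ncco1` is bicyclic, with a new six-membered carbon ring made up of C1, C5, C7, C2, C8 and C6. The lactone unit of ring oxygen and carbonyl carbon now bridges C1 and C2. C1 bears a hydrogen, the ring oxygen, C5 and C6, while C2 bears a hydrogen, the carbonyl carbon, C7 and C8. Gas phase, electronic energies, barriers from the separated molecules; the geometries come from B3LYP-D3(BJ)/def2-SVP. From B3LYP-D3(BJ)/def2-SVP to B3LYP-D3(BJ)/def2-TZVP this step's barrier goes from 13.9 kcal/mol to 18.4 kcal/mol: by +4.5 kcal/mol. In its class, 77 steps computed alike, the same change comes to +3.7 kcal/mol in the median and to between +3.1 kcal/mol and +4.6 kcal/mol in eight of ten: this step lies inside that span. A next step of this class computed alike: its barrier at B3LYP-D3(BJ)/def2-SVP plus the class's median, give or take 0.9 kcal/mol, is what to expect at B3LYP-D3(BJ)/def2-TZVP: it held in eight of ten or more of these steps. For this step too the sum came within the allowance: 17.6 kcal/mol, 0.8 kcal/mol from its barrier at B3LYP-D3(BJ)/def2-TZVP; taken as it is, the barrier at B3LYP-D3(BJ)/def2-SVP misses that at B3LYP-D3(BJ)/def2-TZVP by 4.5 kcal/mol; this step is itself among the 77 steps counted.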